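How much does the barrier of this step depend on the kind of calculation, and what do I allow for on a next step of its class?

Take the groups at the reacting atoms in `FC(F)(F)[S@:7]([S:5][CH3:1])=[O:4]>>[CH2:1]=[S:5].FC(F)(F)[S:7][OH:4]`: S7 bears a trifluoromethyl group and a double-bonded O4, and its neighbour S5 bears the methyl carbon C1. As drawn, from left to right, this step is a syn elimination of a thiosulfinate over five centres, giving a thiocarbonyl compound and a sulfenic acid.

H1 is one of the three hydrogens on C1. The H1-O4 bond forms, while the C1-H1 bond and the S5-S7 bond break. C1-S5 rises to a double bond, and S7-O4 drops to a single bond. At the transition state the reacting atoms C1, S5, S7, O4 and H1 form a ring of five atoms. The products are `[CH2:1]=[S:5]`, with two hydrogens on C1, and `[OH:4][S:7]C(F)(F)F`, whose S7 now bears a hydroxyl group made of O4 and the former H1.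

On geometries from B3LYP-D3(BJ)/def2-SVP throughout: electronic energies in the gas phase, with barriers from the reactant at its lowest located minimum. The barrier of this step: 27.5 kcal/mol at M06-2X/def2-TZVP; 29.4 kcal/mol at ωB97M-V/def2-TZVP; the move, +1.9 kcal/mol. In its class 96 steps are computed alike, median move +2.1 kcal/mol; eight of ten of those steps lie between +1.8 kcal/mol and +2.2 kcal/mol: this step lies inside that span. The ωB97M-V/def2-TZVP barrier of a next step computed alike is estimated from its M06-2X/def2-TZVP barrier by adding the class's median, and 0.3 kcal/mol is the allowance: eight of ten or more of the counted steps lay inside. With nothing added this step's barriers at M06-2X/def2-TZVP and at ωB97M-V/def2-TZVP lie 1.9 kcal/mol apart; the class's median added gives a sum of 29.6 kcal/mol, 0.2 kcal/mol away: within the allowance. This step is itself among the 96 steps counted.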